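`Oc1ccc(/[C:9]([CH:1]=[CH2:5])=[CH:7]/[CH:11]=[CH:2]\[CH3:8])cc1>>Oc1ccc([C:9](=[CH:1]/[CH3:5])/[CH:7]=[CH:11]\[CH:2]=[CH2:8])cc1`

`CC(C)(C)O/[C:9]([CH:1]=[CH2:5])=[CH:7]/[CH:11]=[CH:2]\[CH3:8]>>CC(C)(C)O[C:9](=[CH:1]/[CH3:5])/[CH:7]=[CH:11]\[CH:2]=[CH2:8]`

As drawn, from left to right, either reaction is a [1,7]-sigmatropic hydrogen shift.

One group separates the two starting materials: the 4-hydroxyphenyl member carries a benzene ring on C9, with a hydroxyl group opposite the point of attachment, and the tert-butoxy member carries a tert-butyl group joined through oxygen to C9. Everything else is shared. Each molecule is an open chain of seven carbons, running C5, C1, C9, C7, C11, C2, C8, with three conjugated double bonds, C1-C5, C7-C9 and C2-C11, and a methyl group at the C8 end. In both reactions H8-C8 breaks and H8-C5 forms, which carries H8 from one end of the chain to the other. In the same step C1-C5, C7-C9 and C2-C11 each drop to a single bond, while C9-C1, C11-C7 and C8-C2 each rise to a double bond. The changed group sits on C9, two bonds from C5 and four bonds from C8; neither H8-C5 nor H8-C8 touches C9. Each product is again a chain with three conjugated double bonds, now with a methyl group at C5 and a methylene end at C8.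

Both members' barriers are counted from the reactant at its lowest located minimum; no lower barrier is named where the two lie within 1.0 kcal/mol; both kinds of energy are computed on one set of geometries, optimised at B3LYP-D3(BJ)/def2-SVP, with the harmonic frequencies from there; all barriers here come from one level, B3LYP-D3(BJ)/def2-SVP, in the gas phase; the zero-point-corrected energy is the electronic energy plus the zero-point energy of the harmonic vibrations.

In electronic energy one finds a barrier of 21.8 kcal/mol for the 4-hydroxyphenyl member and of 22.9 kcal/mol for the tert-butoxy member; between the two lies a gap of 1.1 kcal/mol, the 4-hydroxyphenyl member being the lower.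

For the 4-hydroxyphenyl member the barrier in the zero-point-corrected energy is 19.5 kcal/mol, for the tert-butoxy member it is 20.6 kcal/mol; the gap is 1.1 kcal/mol, and the lower barrier is the 4-hydroxyphenyl member's.

The 4-hydroxyphenyl member's barrier moves by -2.3 kcal/mol from electronic energy to the zero-point-corrected energy, the tert-butoxy member's by -2.3 kcal/mol; the gap, the tert-butoxy member's barrier less the 4-hydroxyphenyl member's, stays at +1.1 kcal/mol: unchanged to the tenth.

Taking the counted pairs of the class together, 164 pairs of 66 reactions, the median size of a barrier's move is 2.6 kcal/mol, that of a gap's move 0.1 kcal/mol; 0.2 kcal/mol or less is the move of eight gaps in ten; counted over the 102 pairs whose gap is called in electronic energy: the same order in the zero-point-corrected energy in 97, the other order in none, too close to call in 5; this pair is among those counted.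

For a further pair of this class, the estimate of the gap in the zero-point-corrected energy is the gap in electronic energy, to within 0.2 kcal/mol in eight cases of ten; a single barrier is another matter: its median move, 2.6 kcal/mol, is at least twice the gap's, 0.1 kcal/mol; none of these numbers says how accurate the harmonic treatment is.

Here the gap moves by 0.0 kcal/mol, which is within the allowance of 0.2 kcal/mol; the order of the two holds, with the 4-hydroxyphenyl member the lower in electronic energy as in the zero-point-corrected energy.

How often such an estimate holds was counted on some computed cases of the class; for further cases it may hold less often.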